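Two bonds have to be made in `C[C:2](=[O:9])/[CH:5]=[CH:8]/Cl.C[C:4](C)=[CH:7]c1ccco1>>C[C:2]1=[CH:5][C@H:8](Cl)[C:4](C)(C)[C@H:7](c2ccco2)[O:9]1`: C8-C4 and O9-C7. As drawn, from left to right, this step is a hetero-Diels-Alder reaction of a heterodiene with an alkene.

What do the drawn structures say about the atoms involved? In the left-hand molecule, O9 is double-bonded to C2, which carries a methyl group, and C5 is double-bonded to C8, which carries the chlorine. In its partner, C4 bears two methyl groups and is double-bonded to C7, which carries the furan ring. The drawn bonds between these atoms change as well. C5-C2 rises to a double bond, while C8-C5, C2-O9 and C4-C7 each drop to a single bond. C8 is now joined to C4 and C7 to O9, so a six-membered ring closes through O9, C2, C5, C8, C4 and C7.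

Where does the calculation start? The saddle point and the minima on both sides were optimised at B3LYP-D3(BJ)/def2-SVP. At the saddle point the reacting atoms form a ring of six atoms, and the shape is endo. Every other level here is a single point on those geometries. Two questions are open. How high is the barrier at the geometry's own level, and how far do the numbers differ at the others?

Unless something else is named, an energy here is an electronic energy at B3LYP-D3(BJ)/def2-SVP in the gas phase and a barrier is counted from the separated molecules. For the step as drawn, the calculation gives a barrier that comes to 19.2 kcal/mol above the separated molecules, in electronic energy at B3LYP-D3(BJ)/def2-SVP in the gas phase. From reactants to product, the step comes out with a -24.9 kcal/mol reaction energy between the separate, relaxed molecules of the two sides, in electronic energy at B3LYP-D3(BJ)/def2-SVP in the gas phase.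

What happens when the functional stays and only the basis set is exchanged? On those same geometries, the exchange yields a barrier that comes to 19.2 kcal/mol above the separated molecules, in electronic energy at B3LYP-D3(BJ)/6-31G(d)//B3LYP-D3(BJ)/def2-SVP in the gas phase. From B3LYP-D3(BJ)/def2-SVP to B3LYP-D3(BJ)/6-31G(d)//B3LYP-D3(BJ)/def2-SVP the barrier, counted from the separated molecules, moves by 0.0 kcal/mol: the two values count as about the same; both barriers are in electronic energy in the gas phase. The step itself comes with a -24.4 kcal/mol reaction energy between the separate, relaxed molecules of the two sides, in electronic energy at B3LYP-D3(BJ)/6-31G(d)//B3LYP-D3(BJ)/def2-SVP in the gas phase.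

What do two other functionals give on the basis set of the geometry? The first of them yields a barrier that comes to 17.9 kcal/mol above the separated molecules, in electronic energy at PBE0-D3(BJ)/def2-SVP//B3LYP-D3(BJ)/def2-SVP in the gas phase. From B3LYP-D3(BJ)/def2-SVP to PBE0-D3(BJ)/def2-SVP//B3LYP-D3(BJ)/def2-SVP the barrier, counted from the separated molecules, falls by 1.3 kcal/mol; both barriers are in electronic energy in the gas phase. Its energy for the whole step is a -33.2 kcal/mol reaction energy between the separate, relaxed molecules of the two sides, in electronic energy at PBE0-D3(BJ)/def2-SVP//B3LYP-D3(BJ)/def2-SVP in the gas phase.

The second of them brings a barrier that comes to 24.5 kcal/mol above the separated molecules, in electronic energy at ωB97X-D/def2-SVP//B3LYP-D3(BJ)/def2-SVP in the gas phase. From B3LYP-D3(BJ)/def2-SVP to ωB97X-D/def2-SVP//B3LYP-D3(BJ)/def2-SVP the barrier, counted from the separated molecules, rises by 5.3 kcal/mol; both barriers are in electronic energy in the gas phase. For the whole step it has a -31.2 kcal/mol reaction energy between the separate, relaxed molecules of the two sides, in electronic energy at ωB97X-D/def2-SVP//B3LYP-D3(BJ)/def2-SVP in the gas phase.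

That leaves one further functional, taken with two further basis sets. How high is the barrier with each of them? With the first basis set, the calculation on those geometries yields a barrier that comes to 24.4 kcal/mol above the separated molecules, in electronic energy at M06-2X/6-311+G(d,p)//B3LYP-D3(BJ)/def2-SVP in the gas phase. From B3LYP-D3(BJ)/def2-SVP to M06-2X/6-311+G(d,p)//B3LYP-D3(BJ)/def2-SVP the barrier, counted from the separated molecules, rises by 5.2 kcal/mol; both barriers are in electronic energy in the gas phase. The step comes with a -30.1 kcal/mol reaction energy between the separate, relaxed molecules of the two sides, in electronic energy at M06-2X/6-311+G(d,p)//B3LYP-D3(BJ)/def2-SVP in the gas phase.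

With the second basis set, the saddle point stands at a barrier that comes to 27.7 kcal/mol above the separated molecules, in electronic energy at M06-2X/def2-TZVP//B3LYP-D3(BJ)/def2-SVP in the gas phase. From B3LYP-D3(BJ)/def2-SVP to M06-2X/def2-TZVP//B3LYP-D3(BJ)/def2-SVP the barrier, counted from the separated molecules, rises by 8.5 kcal/mol; both barriers are in electronic energy in the gas phase. For reactants and product, the calculation on the same geometries has a -27.4 kcal/mol reaction energy between the separate, relaxed molecules of the two sides, in electronic energy at M06-2X/def2-TZVP//B3LYP-D3(BJ)/def2-SVP in the gas phase.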